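Note to self, groups first, straight from the drawing: `C[C:8]1(C)[N:2]=[N:1][C:9](CC#N)(CC#N)[S:3]1>>C[C:8](C)=[S+:3][C-:9](CC#N)CC#N.[N:2]#[N:1]`. The ring on the left has five atoms: C8, N2, N1, C9 and S3. C8 carries two methyl groups, and C9 carries two side chains, each a methylene with a cyano group on it. Neither C8 nor C9 has a hydrogen on it. S3 links these two carbons on one side of the ring. On the other side, N2 sits on C8, N1 sits on C9, and the two nitrogens are joined by a double bond.

As drawn, from left to right, this step is a loss of dinitrogen from a 2,5-dihydro-1,3,4-thiadiazole to a reactive thiocarbonyl ylide, which goes on to a thiirane in the Barton-Kellogg olefination.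

Reading the bonds off the two sides: C8-N2 and N1-C9 break, and the two nitrogens leave as one molecule. N2-N1 is drawn double in the ring and triple in dinitrogen. C8-S3 rises to a double bond. The other product has no ring, and it is drawn with a formal plus on S3 and a formal minus on C9. The methyl groups stay on C8, and the cyano-bearing chains stay on C9.

The saddle point and the minima on both sides of it were optimised at B3LYP-D3(BJ)/def2-SVP in the gas phase. Every other level here is a single point on those geometries. How high is the barrier at each level? How far does the number differ from level to level? And what does the reaction energy come to at each?

Unless something else is named, an energy here is an electronic energy at B3LYP-D3(BJ)/def2-SVP in the gas phase, and a barrier is counted from the reactant at its lowest located minimum. The two other levels are B3LYP/6-31G(d) and ωB97X-D/def2-TZVP, and I take them in that order. For the first of them, in electronic energy in the gas phase, the change from B3LYP-D3(BJ)/def2-SVP to B3LYP/6-31G(d)//B3LYP-D3(BJ)/def2-SVP moves the barrier, counted from the reactant at its lowest located minimum, by 0.2 kcal/mol, which counts as about the same. For the second, in electronic energy in the gas phase, the change from B3LYP-D3(BJ)/def2-SVP to ωB97X-D/def2-TZVP//B3LYP-D3(BJ)/def2-SVP raises the barrier, counted from the reactant at its lowest located minimum, by 4.2 kcal/mol.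

For the barriers themselves, with the geometry's own level at the head, the barrier in electronic energy above the reactant at its lowest located minimum in the gas phase, always with the saddle point and the minima on both sides as optimised at B3LYP-D3(BJ)/def2-SVP, comes to 32.4 kcal/mol at B3LYP-D3(BJ)/def2-SVP, 32.2 kcal/mol at B3LYP/6-31G(d) and 36.6 kcal/mol at ωB97X-D/def2-TZVP.

The reaction energy is the last entry for these notes. The calculation gives a reaction energy of 17.0 kcal/mol in electronic energy between the separate, relaxed molecules of the two sides at B3LYP-D3(BJ)/def2-SVP in the gas phase. Next in the same order stands a reaction energy of 14.1 kcal/mol in electronic energy between the separate, relaxed molecules of the two sides at B3LYP/6-31G(d)//B3LYP-D3(BJ)/def2-SVP in the gas phase. The remaining single point gives a reaction energy of 10.7 kcal/mol in electronic energy between the separate, relaxed molecules of the two sides at ωB97X-D/def2-TZVP//B3LYP-D3(BJ)/def2-SVP in the gas phase.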